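At the reactant end of the path, before any bond has started to change, two separate molecules are present, an azine and an alkene. Drawn with its labels, the step is `[cH:11]1[cH:6][n:7][n:1][cH:4][n:3]1.CC(C)C[CH:2]=[CH2:10]>>CC(C)C[C@@H:2]1[C@@H:4]2[N:1]=[N:7][C@@H:6]([CH:11]=[N:3]2)[CH2:10]1`. The step drawn here, read from left to right, is a Diels-Alder reaction of an azine with an alkene.

The azine is a six-membered ring of three carbons and three nitrogens, which reads round as C11, C6, N7, N1, C4, N3. N7 and N1 are neighbours, C11 and C6 are neighbours, and N3 stands alone between C4 and C11. Each of the three ring carbons carries one hydrogen and no other group, and the ring nitrogens carry no group at all. The two ring atoms that react are C6 and C4, which stand opposite each other in the ring, three bonds apart whichever way round one counts. C6 has N7 and C11 as its ring neighbours. C4 has N1 and N3, so it lies between two nitrogens.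

The alkene has its double bond at the end of the chain, between C10 and C2. C10 is a methylene end, with two hydrogens and no other group. C2 carries one hydrogen and an isobutyl group, with one methylene between C2 and the branching carbon. That isobutyl group is the only substituent on any of the four atoms that take up new bonds.

Two bonds form, and none of the drawn bonds breaks. C6-C10 is a new bond, from the ring carbon C6 to the methylene end. C4-C2 is a new bond, from the ring carbon C4 to the alkene carbon that bears the isobutyl group. C10-C2 drops to a single bond. In the ring, C6-N7, N1-C4, C11-C6 and C4-N3 each drop to a single bond, while N7-N1 and C11-N3 each rise to a double bond.

The product is bicyclic. C4 and C6 are its bridgeheads, each with its hydrogen, and three bridges of two atoms each join them: N1 and N7, N3 and C11, C2 and C10. The isobutyl group remains on C2, now a ring carbon next to C4, and C10 is a ring methylene next to C6.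

The drawn structures give the connectivity at the two ends of the path; the distance each of these changes has travelled at the saddle point is a matter for the calculation.

A bond's progress is the share made of its change in Wiberg bond order from end to end of the path; the energies, electronic, in the gas phase, at B3LYP-D3(BJ)/def2-SVP, count from the complex of the two partners. 21.4 kcal/mol up to the saddle point, -9.5 kcal/mol from end to end of the path. At the saddle point C6-C10 measures 2.11 Å (bond order 0.42) and C4-C2 measures 2.15 Å (bond order 0.38). The 210 steps of its class, computed alike, have a median of 42% for how far the two forming bonds have come at the saddle point, and eight of ten lie between 39% and 44%; here it is 42% on the mean: this step lies inside that span. Of these steps the half with a reaction energy of -7.0 kcal/mol or under has its saddle points at a median of 41%, the other half at 43%: in this class the bonds have come less far at the saddle points of the more downhill steps; this step is of the more downhill half. Its class beside two others computed alike, in the order of their median reaction energies; each gives that median and the median of how far the bonds have come at the saddle points: a 1,3-dipolar cycloaddition of an azomethine ylide to an alkene, 258 steps: -43.0 kcal/mol, 27%; a 1,3-dipolar cycloaddition of a nitrone to an alkene, 415 steps: -20.9 kcal/mol, 39%; this step's class, 210 steps: -7.0 kcal/mol, 42%. In this step's class the bonds have come within 3 points of the class's median in eight of ten or more of the steps: so much to allow for on a next step of the class; less far the more downhill that next step is. At the more reliable ωB97M-V/def2-TZVP the median reaction energy for this step's class would be about -13 kcal/mol in place of -7.0 kcal/mol. At ωB97M-V/def2-TZVP the median reaction energy for the 1,3-dipolar cycloaddition of an azomethine ylide to an alkene would be about -52 kcal/mol in place of -43.0 kcal/mol.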